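In `CCO/[CH:5]=[CH:9]\[CH2:2][O:7][C:3]#[N:4]>>CCO[C@@H:5]([CH:9]=[CH2:2])[N:4]=[C:3]=[O:7]`, the bond N4-C5 has to be made and the bond O7-C2 has to be broken. The reactant is an open chain. C2 is a methylene carbon bearing O7, and O7 carries a cyano group made up of C3 triply bonded to N4. At the other end of the chain, C2 is joined to C9, and C9 is double-bonded to C5. C5 carries an ethoxy group and one hydrogen, and the double bond is drawn with the ethoxy group and C2 on the same side. At the transition state the reacting atoms form a ring of six atoms. In the same step, C2-C9 rises to a double bond, C9-C5 drops to a single bond, C3-O7 rises to a double bond, and N4-C3 goes from a triple to a double bond. In the product, C5 is a stereocentre bearing N4, the ethoxy group, a hydrogen and C9, C2 is a terminal methylene end, and O7 is a terminal atom bound to C3 alone.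

This reaction's class has a card (a summary in numbers, counted over reactions of one class), which rests on 47 reactions of our own computing; each is, as drawn, a [3,3]-sigmatropic rearrangement of an allylic cyanate or thiocyanate to an isocyanate or isothiocyanate; they all start from an allyl cyanate. What changes across the card's reactions: the (Z) group on the end carbon of the allyl part of the cyanate; apart from that they are drawn alike. A barrier counts from the minimum at the reactant end of the path; all energies are electronic, at ωB97M-V/def2-TZVP//B3LYP-D3(BJ)/def2-SVP in the gas phase. Eight of ten barriers of the card lie between 13.8 kcal/mol and 21.0 kcal/mol; the median is 18.9 kcal/mol. The card's test on itself: each member is left out in turn and given the median of the others; the mean absolute error is 1.7 kcal/mol, and 70% of the estimates lie within two kcal/mol. For this reaction the estimate, the median of the other members, is 19.0 kcal/mol. 11.7 kcal/mol is the barrier from this reaction's own calculation. That lies under the lower end of the span of the card's middle eight tenths. Estimate and calculation lie 7.3 kcal/mol apart, the estimate too high; on the mean the card errs by 1.7 kcal/mol, so this miss is the larger. At the saddle point, the card has N4-C5 between 2.42 Å and 2.66 Å in eight of ten reactions and estimates 2.52 Å; calculated: 2.67 Å; the card has O7-C2 between 2.02 Å and 2.08 Å in eight of ten reactions and estimates 2.04 Å; calculated: 2.01 Å.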